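`C[CH:7]=[N+:6]=[N-:4].CC[C:5]#[CH:3]`

What does exchanging the methyl group on C7 for a 4-chlorophenyl group do to the barrier of this cycloaddition, and what can be said of the two transition states? The methyl member is drawn as `C[CH:7]=[N+:6]=[N-:4].CC[C:5]#[CH:3]>>CC[C:5]1=[CH:3][C@H:7](C)[N:6]=[N:4]1`. C7 bears one hydrogen and the methyl group, C3 bears one hydrogen, and C5 bears an ethyl group. In the 4-chlorophenyl member the diazo partner is `[N-:4]=[N+:6]=[CH:7]c1ccc(Cl)cc1`, with the ring on C7 in place of the methyl group, and the alkyne `[CH:3]#[C:5]CC` stays the same. The varied group sits directly on C7, the atom at which the new bond C7-C3 forms. N4 lies two bonds from C7, and N4-C5 forms in the same step. The ring that closes has five atoms.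

From the structures the forecaster reasoned that a methyl group on C7 would push electron density into the diazo unit and lift its filled orbital. It expected the methyl member to give up no conjugation as C7 bends toward tetrahedral. The aryl ring should be conjugated with the diazo unit in the reactant, and that conjugation should be partly lost on the way to the transition state. The para chlorine was thought to pull the filled orbital down a little. The forecaster concluded that the methyl member would have the lower barrier. It expected the gap to stay limited, because it judged the conjugative stabilisation of the ring to be real but modest.

Unless something else is named, barriers are counted from the separated molecules and given in electronic energy, in the gas phase, at ωB97M-V/def2-TZVP//B3LYP-D3(BJ)/def2-SVP. On the order of the two members, the blind forecast that the methyl member would have the lower barrier holds: the barrier in electronic energy above the separated molecules at ωB97M-V/def2-TZVP//B3LYP-D3(BJ)/def2-SVP in the gas phase for the methyl member, 14.8 kcal/mol, is lower than that for the 4-chlorophenyl member, 16.9 kcal/mol. In the calculation, the barrier in electronic energy above the separated molecules at ωB97M-V/def2-TZVP//B3LYP-D3(BJ)/def2-SVP in the gas phase of the 4-chlorophenyl member lies 2.1 kcal/mol above that of the methyl member. For the size of that gap, the blind forecast of 2.5 kcal/mol for the gap by which the methyl member would lie below the other, both barriers taken in electronic energy above the separated molecules at ωB97M-V/def2-TZVP//B3LYP-D3(BJ)/def2-SVP in the gas phase, came out 0.4 kcal/mol too large, which counts as a hit.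

Now the transition states. By bond order is meant the Wiberg bond order in the IAO basis, by charge the IAO charge, at B3LYP-D3(BJ)/def2-SVP. The bonds to ask about are C7-C3, at the changed carbon, and then N4-C5. The two members are about the same in the mean share of their change in bond order that the two forming bonds have made, the charge on C7, the charge on C3 and the charge on C5, all at the transition state. Along the path, the transition state is early in both members. How evenly do the two new bonds grow? The synchronicity at the transition state of the methyl member, 0.83, is smaller than that at the transition state of the 4-chlorophenyl member, 0.89. The calculation places -0.12 e on N4 at the transition state of the methyl member, and -0.10 e on N4 at the transition state of the 4-chlorophenyl member. At the end of the step, the reaction energy in electronic energy between the separate, relaxed molecules of the two sides at ωB97M-V/def2-TZVP//B3LYP-D3(BJ)/def2-SVP in the gas phase for the methyl member, -59.4 kcal/mol, is lower than that for the 4-chlorophenyl member, -53.4 kcal/mol. Returning to the barriers, the barrier in electronic energy above the separated molecules at B3LYP-D3(BJ)/def2-SVP in the gas phase for the methyl member, 11.6 kcal/mol, is lower than that for the 4-chlorophenyl member, 13.5 kcal/mol.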